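In `CC[C:9]#[N+:2][N-:8]C.C1CC1[N:1]=[CH2:7]>>CC[C:9]1=[N:2][N:8](C)[CH2:7][N:1]1C1CC1`, which bonds have to be made and broken, and is C9-N1 one of them?

The step drawn here, read from left to right, is a 1,3-dipolar cycloaddition of a nitrile imine to an imine.

Yes, C9-N1 is one of them. Two bonds form, each joining an end of the nitrile imine to an end of the imine: C9-N1 and N8-C7. As for breaking, no pair of atoms bonded on the left comes apart in the drawing. Now take the drawing one molecule at a time, and keep your eye on the atoms that carry labels. The nitrile imine `CC[C:9]#[N+:2][N-:8]C` supplies the three-atom chain C9, N2, N8. It carries a formal positive charge on N2 and a formal negative charge on N8. An ethyl group sits on C9, and a methyl group sits on N8. The imine `[CH2:7]=[N:1]C1CC1` supplies the two atoms N1 and C7, joined by a double bond. C7 is a methylene end, and N1 bears a cyclopropyl group. On the product side stands one neutral molecule, `CC[C:9]1=[N:2][N:8](C)[CH2:7][N:1]1C1CC1`, with a ring of five atoms in the order C9, N2, N8, C7, N1. C9-N2, a triple bond in the nitrile imine, is a double bond in the product. N1-C7 drops to a single bond. The formal charges on N2 and N8 are gone from the drawing.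

The class is one in which two molecules become one; the geometries, the harmonic frequencies and the energies all come from one level, B3LYP-D3(BJ)/def2-SVP in the gas phase; the two reaction energies told here are taken between the separate, relaxed molecules of the two sides, as the product side's energy less the reactant side's. For this step the calculation gives a reaction energy of -61.8 kcal/mol in electronic energy and of -56.6 kcal/mol with zero-point energy: its correction is +5.2 kcal/mol. Zero-point energy is what vibrations hold even at absolute zero; two molecules end as one, so free motion has turned into further vibrations, and the product side holds more zero-point energy. Whatever the class, over 22,029 computed steps in which two molecules become one, the largest with 28 non-hydrogen atoms, the correction has a median of +4.5 kcal/mol, and four in five lie between +3.4 kcal/mol and +5.6 kcal/mol; where no class is known, add 4.5 kcal/mol to the electronic reaction energy and keep a margin of 1.1 kcal/mol. That count is mostly of cycloadditions, though, and a whole class of any kind can lie outside its margin. +5.3 kcal/mol is the median correction of 49 counted steps of this one class; four in five of them lie from +4.6 kcal/mol to +6.3 kcal/mol; this step's own correction lies inside that range. The reaction energy with zero-point energy of a further step of this class is estimated by its electronic reaction energy plus 5.3 kcal/mol, the margin being 1.0 kcal/mol, as far as that range reaches from the median; the two margins come from how far the corrections scatter; the error of the level itself is in neither. On this step the coarser rule gives -57.3 kcal/mol against -56.6 kcal/mol computed: 0.7 kcal/mol apart, inside the coarser rule's margin of 1.1 kcal/mol. With the class's median instead, -61.8 kcal/mol plus 5.3 kcal/mol makes -56.5 kcal/mol, 0.1 kcal/mol away from the computed -56.6 kcal/mol, inside the class's margin of 1.0 kcal/mol; here the class's rule comes nearer.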